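Read the drawing for the groups on the reacting atoms, a vinyl group on one nitrogen and a bromophenyl ring on one alkyne carbon: `C=C[N:5]=[N+:8]=[N-:3].Brc1ccc([C:2]#[CH:1])cc1>>C=C[n:5]1[n:8][n:3][c:2](-c2ccc(Br)cc2)[cH:1]1`. As drawn, from left to right, this step is a 1,3-dipolar cycloaddition of an azide to an alkyne. The left side holds two molecules. One is vinyl azide, a chain of three nitrogens, N5, N8 and N3, with the vinyl group on N5; N8 carries the formal plus charge and N3, the bare end of the chain, carries the formal minus. The other is an aryl alkyne: C1 is the end carbon and carries one hydrogen, C2 carries the benzene ring, and that ring has a bromine para to C2. The right side is one molecule, a triazole, with a five-membered ring of N5, N8, N3, C2 and C1 and no formal charges. No bond breaks as drawn. Two bonds are new: N5-C1, which joins the vinyl-bearing nitrogen to the carbon with the hydrogen, and N3-C2, which joins the bare nitrogen end to the carbon with the benzene ring. The triple bond between C1 and C2 on the left is a ring bond on the right. Reaction energies are differences between the separate, relaxed molecules of the two sides; electronic energies in the gas phase are used throughout; the two levels differ in how the energy is computed, not in the structures: the geometries are those of B3LYP-D3(BJ)/def2-SVP. The reaction energy of this step is -73.0 kcal/mol at B3LYP-D3(BJ)/def2-SVP, -65.4 kcal/mol at B3LYP-D3(BJ)/def2-TZVP, a shift of +7.6 kcal/mol. Among the 427 steps counted for this class, the shift has its median at +8.2 kcal/mol; +7.1 kcal/mol to +9.3 kcal/mol holds eight of ten; this step, one of those counted, lies inside that span. With a further step of this class in hand, add 8.2 kcal/mol to the value at B3LYP-D3(BJ)/def2-SVP, and the result estimates that step's reaction energy at B3LYP-D3(BJ)/def2-TZVP, give or take 1.1 kcal/mol, as far as that span reaches from the median; the margin is on the shift between the two levels alone, not on how accurate either level is. On this step: -73.0 kcal/mol plus 8.2 kcal/mol gives -64.8 kcal/mol; the value computed at B3LYP-D3(BJ)/def2-TZVP is -65.4 kcal/mol; the two values lie 0.6 kcal/mol apart, inside the margin.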